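Two new bonds have to be made, and the labels in `[CH:1]#[N+:7][CH2-:4].COc1ccc(C[C:8]#[CH:6])cc1>>COc1ccc(C[C:8]2=[CH:6][CH2:4][N:7]=[CH:1]2)cc1` place them: C1-C8 and C4-C6. As drawn, from left to right, this step is a 1,3-dipolar cycloaddition of a nitrile ylide to an alkyne. The ylide is a chain of three atoms, C1, N7 and C4. C1 carries one hydrogen and is triple-bonded to N7, which bears the formal positive charge. C4 is a methylene carbon bonded to N7, and it bears the formal negative charge. The alkyne has a terminal carbon, C6, with one hydrogen, triple-bonded to C8. C8 carries a benzylic methylene, and the benzene ring beyond it has a methoxy group para to that methylene. The product is one neutral molecule with a five-membered ring that holds one nitrogen. In it, C1-C8 joins the ylide's hydrogen-bearing carbon to the alkyne carbon with the benzylic substituent, and C4-C6 joins the ylide's methylene carbon to the alkyne's terminal carbon. No bond is gone outright as drawn. C8-C6 is a double bond in the product, where the alkyne had a triple bond. The ylide's triple bond is also a double bond in the product, and the formal charges on N7 and C4 are gone. Only the level of the energy changes: the geometries are those of B3LYP-D3(BJ)/def2-SVP; a reaction energy is the difference between the separate, relaxed molecules of the two sides; the comparison is of electronic energies in the gas phase. The reaction energy of this step is -92.8 kcal/mol at B3LYP-D3(BJ)/def2-SVP, -95.4 kcal/mol at ωB97M-V/def2-TZVP, a shift of -2.6 kcal/mol. In this class, with 296 steps counted, the same change of level shifts the reaction energy by -2.9 kcal/mol in the median, by -4.5 kcal/mol to -2.2 kcal/mol in eight of ten; this step is among those counted and lies inside that span. Given a further step of the class, the class's rule gives its reaction energy at ωB97M-V/def2-TZVP as the one at B3LYP-D3(BJ)/def2-SVP less 2.9 kcal/mol, allowing 1.6 kcal/mol, as far as that span reaches from the median; it is the shift's spread that the margin measures: how near either level comes to the true value is another matter. This step by the rule: -92.8 kcal/mol less 2.9 kcal/mol comes to -95.7 kcal/mol, against -95.4 kcal/mol at ωB97M-V/def2-TZVP; the difference, 0.3 kcal/mol, is inside the margin.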